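Let us begin with what the two paths share. Both start from a four-membered ring: you have `CO[C:5]1=[CH:1][C@H:7](Cc2ccccc2)[C:9]1=O` on the Z-alkene path and `CO[C:5]1=[CH:1][C@@H:7](Cc2ccccc2)[C:9]1=O` on the E-alkene path, with the same atom labels in both drawings. The two drawings are mirror images, and either enantiomer can take either path. Walk round the ring with me. C5 carries the methoxy group and is double-bonded to C1. C1 is joined to C7, which carries the benzyl group. C9 is the ketone carbon, bonded to both C7 and C5.

Now write the whole change for the Z-alkene path: `CO[C:5]1=[CH:1][C@H:7](Cc2ccccc2)[C:9]1=O>>CO[C:5](/[CH:1]=[CH:7]\Cc1ccccc1)=[C:9]=O`. The E-alkene path has the same bond changes and ends in `CO[C:5](=[C:9]=O)/[CH:1]=[CH:7]/Cc1ccccc1`. What happens to the ring? C9-C7 breaks, and the ring opens to a chain. When I talk about bonds changing, keep one convention in mind: the bond orders are of Wiberg's kind, in the IAO basis, at B3LYP-D3(BJ)/def2-SVP. Read the drawings from end to end. C5-C1 drops to a single bond, C1-C7 rises to a double bond, and C9-C5 rises to a double bond.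

Where, then, is the fork? It lies in the name of the new alkene. In the Z-alkene, the benzyl group and C5 stand on one side of the C1-C7 double bond; in the E-alkene, they stand on opposite sides. That leaves you with open questions. How far has the breaking bond stretched at each transition state? How high is each barrier? Which path has the lower one?

Take the Z-alkene path. Its optimised saddle point shows C9-C7 at 2.22 Å at the Z-alkene transition state. Turn to the E-alkene path, whose saddle point has C9-C7 at 2.21 Å at the E-alkene transition state.

Now for the heights, and you need the common zero for them: barriers are counted from the reactant at its lowest located minimum; unless something else is named they are given in electronic energy, in the gas phase, at ωB97M-V/def2-TZVP//B3LYP-D3(BJ)/def2-SVP. What do the two paths come to? In the calculation, from the E-alkene path to the Z-alkene path the barrier in electronic energy above the reactant at its lowest located minimum at ωB97M-V/def2-TZVP//B3LYP-D3(BJ)/def2-SVP in the gas phase goes up by 3.7 kcal/mol, from 33.7 kcal/mol to 37.4 kcal/mol. Where does that leave the fork? The E-alkene path is favoured over the Z-alkene path, of the paths computed.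

Which features of the two saddle points can you set side by side? Start with the breaking bond: C9-C7 at the E-alkene transition state, 2.21 Å, and that bond at the Z-alkene transition state, 2.22 Å, are about the same. Where on the path does each saddle point stand? The transition state is late in both paths. And the two ends of the paths? The reaction energy in electronic energy between the reactant and the product, each at its lowest located minimum at ωB97M-V/def2-TZVP//B3LYP-D3(BJ)/def2-SVP in the gas phase on the Z-alkene path, 15.4 kcal/mol, is higher than that on the E-alkene path, 13.0 kcal/mol. A second pair of barriers remains for you to set beside the first: the barrier in electronic energy above the reactant at its lowest located minimum at B3LYP-D3(BJ)/def2-SVP in the gas phase on the Z-alkene path, 33.3 kcal/mol, is higher than that on the E-alkene path, 30.0 kcal/mol.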